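`[H]/N=[C:8](/N)[C:2](=C)[CH:4]=[O:5]`

On seeing the two structures, the forecaster thought of a shift of the amidine carbon C8 across three atoms. The starting material is `[H]/N=[C:8](/N)[C:2](=C)[CH:4]=[O:5]`. The product is `[H]/N=[C:8](/N)[O:5][CH:4]=[C:2]=C`. In the starting material C8 carries an imine nitrogen and an amino nitrogen, and it is bonded to C2. C2 also carries a methylene group through a double bond and the aldehyde carbon C4. In the product C8 sits on O5, and C2 is the middle carbon of an allene. On the way C8-C2 breaks and C8-O5 forms. C2-C4 rises to a double bond and C4-O5 drops to a single bond. The reacting atoms C8, C2, C4 and O5 make up a ring of four atoms at the transition state.

The forecaster pictured one transition state in which C8 would bridge C2 and O5. It reasoned that the two nitrogens on C8 would help to carry the positive charge expected on that carbon while it is between its two partners. The forecaster argued that a shift of a heavy group through so small a ring should be costly. It reasoned that a carbon-carbon single bond is strong, and that the trade of the conjugated aldehyde for an allene should cost energy. From this the forecaster inferred a pull of the transition state toward the product side. It thought, against that, that a bridging arrangement should leave both bonds about equally removed from their normal lengths. The forecaster concluded that the transition state would be central. For the lengths it expected the carbon-carbon bond to be stretched beyond a single bond without being severed. The new carbon-oxygen bond was expected to be still longer than in the finished product.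

Now to the optimised geometries, beginning with the bond to oxygen. The product has C8-O5 measuring 1.38 Å at the product end of the path, and the saddle point has C8-O5 measuring 1.96 Å at the transition state. The forecast of 1.90 Å for C8-O5 was 0.06 Å too short, which counts as a hit. The other bond of C8 starts as C8-C2 measuring 1.50 Å at the reactant end of the path, and the saddle point shows C8-C2 measuring 2.27 Å at the transition state. On this distance, the forecast of 2.05 Å for C8-C2 was 0.22 Å too short.

The structure is a true saddle point with a single imaginary frequency of 661i cm-1. Within that vibration, of the stretching of the two forming and breaking bonds in the imaginary mode, C8-O5 makes up 51%.

Lengths say only part of how far a bond has come, and bond orders say the rest. A word on definitions: charges are IAO charges and bond orders are Wiberg bond orders in the IAO basis, at B3LYP-D3(BJ)/def2-SVP. At the saddle point the calculation finds C8-O5 with a bond order of 0.34 at the transition state and C8-C2 with a bond order of 0.26. The two bonds that only change their order appear as C2-C4 with a bond order of 1.42 and C4-O5 with a bond order of 1.45. Counted as progress, C8-O5 has covered 35% of the way to its product bond order, while C8-C2 has covered 74% of the way to its product bond order. For the pair, the two forming and breaking bonds have made 55% of their change in bond order on average. Where does that put the saddle point on the path? The blind forecast that the transition state would be central holds: this is a central transition state.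

The charges on the migrating carbon can be followed as well. C8 goes from a charge of 0.25 e on C8 at the reactant end of the path to a charge of 0.37 e on C8 at the transition state. Its old partner goes from a charge of -0.07 e on C2 at the reactant end of the path to a charge of -0.22 e on C2 at the transition state.

What remains is the energy. The convention comes before the values: barriers are counted from the minimum at the reactant end of the path; unless something else is named they are given in electronic energy, in the gas phase, at ωB97M-V/def2-TZVP//B3LYP-D3(BJ)/def2-SVP. Across the whole step the computed balance is a reaction energy in electronic energy between the minima at the two ends of the path at ωB97M-V/def2-TZVP//B3LYP-D3(BJ)/def2-SVP in the gas phase that comes to 28.4 kcal/mol. For the climb to the saddle point there are three methods to look at. The geometry method itself yields a barrier of 80.3 kcal/mol in electronic energy above the minimum at the reactant end of the path at B3LYP-D3(BJ)/def2-SVP in the gas phase. A second functional returns a barrier of 85.6 kcal/mol in electronic energy above the minimum at the reactant end of the path at M06-2X/def2-TZVP//B3LYP-D3(BJ)/def2-SVP in the gas phase. The third, the reference for this text, has a barrier of 84.6 kcal/mol in electronic energy above the minimum at the reactant end of the path at ωB97M-V/def2-TZVP//B3LYP-D3(BJ)/def2-SVP in the gas phase. Against that value, the blind forecast of 42.0 kcal/mol for the barrier in electronic energy above the minimum at the reactant end of the path at ωB97M-V/def2-TZVP//B3LYP-D3(BJ)/def2-SVP in the gas phase was 42.6 kcal/mol too low.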